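The question is which bonds have to be made and broken between the labelled atoms of `FC(F)(F)[C:5]#[N+:8][O-:9].COC(=O)[C:3]1=[CH:6]C(=O)C=CC1=O>>COC(=O)[C@@:3]12C(=O)C=CC(=O)[C@@H:6]1[C:5](C(F)(F)F)=[N:8][O:9]2`, and what stands at those atoms on each side of the arrow.

As drawn, from left to right, this step is a 1,3-dipolar cycloaddition of a nitrile oxide to an alkene.

Two bonds have to be made, C5-C6 and O9-C3. Nothing has to be broken outright: C5-N8 goes from the triple bond of the drawing to a double bond, and C6-C3 drops to a single bond. The first reactant, `FC(F)(F)[C:5]#[N+:8][O-:9]`, has a trifluoromethyl group on C5, and C5 is joined to N8, which carries a formal positive charge and is bonded to O9, which carries a formal negative charge. The second reactant, `COC(=O)[C:3]1=[CH:6]C(=O)C=CC1=O`, is a quinone: a six-membered ring with two ketone carbonyl groups, in which C3 and C6 are the two ends of a ring double bond. C3 bears a methyl ester group and one ring carbonyl carbon; C6 bears a hydrogen and the other ring carbonyl carbon. The new bond from C5 goes to the carbon with the hydrogen, and the new bond from O9 goes to the carbon with the ester group. The product, `COC(=O)[C@@:3]12C(=O)C=CC(=O)[C@@H:6]1[C:5](C(F)(F)F)=[N:8][O:9]2`, holds a five-membered ring running through C3, C6, C5, N8 and O9, and this ring shares C6-C3 with the six-membered ring. C3 and C6 are both stereocentres in the product.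

Nothing was optimised in a solvent model: the gas-phase geometries are kept, and the energy in such a model is computed on them as they are; every barrier is taken from the separated molecules; one level serves throughout, B3LYP-D3(BJ)/def2-SVP, and the energies are electronic.

In the gas phase this step's barrier is 2.7 kcal/mol; in a conductor-like polarizable continuum model of acetonitrile it is 3.7 kcal/mol: the change of medium shifts the barrier by +1.0 kcal/mol.

Taking the 1,540 counted steps of the class together, a median shift of +1.6 kcal/mol is found, and a span of +0.8 kcal/mol to +3.0 kcal/mol for eight of ten; this step belongs to those counted and lies within that span.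

If a further step of this class is in question, add 1.6 kcal/mol to its barrier in the gas phase to estimate the one in the conductor-like model of acetonitrile; the margin on that is 1.4 kcal/mol, the span's greatest distance from the median; the margin tells how well the one medium's barrier can stand in for the other's, nothing on the continuum model's accuracy; with 1.4 kcal/mol of margin on 1.6 kcal/mol, eight cases of ten share the sign of the shift, while its size runs from +0.8 kcal/mol to +3.0 kcal/mol.

Worked through for this step, 2.7 kcal/mol plus 1.6 kcal/mol equals 4.3 kcal/mol; computed in the conductor-like model of acetonitrile, the barrier is 3.7 kcal/mol; the two lie 0.6 kcal/mol apart, inside the margin; the barrier in the gas phase, left as it is, lies 1.0 kcal/mol from the value computed in the conductor-like model of acetonitrile.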